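`CC(C)[B:6](C(C)C)[CH2:1][C:4](C)=[O:7]`

The exam question is which bonds change in this step and what its barrier comes to. As drawn, boron B6 carries two isopropyl groups and is bonded to the methylene carbon C1, and C1 is bonded to the carbonyl carbon C4, which carries a methyl group and a double bond to the oxygen O7. The reaction is `CC(C)[B:6](C(C)C)[CH2:1][C:4](C)=[O:7]>>CC(C)[B:6](C(C)C)[O:7][C:4](C)=[CH2:1]`. As drawn, from left to right, this step is a 1,3-shift of boron from carbon to oxygen in an alpha-boryl ketone. The reactant is a methyl ketone whose other alpha carbon, C1, bears two hydrogens and the diisopropylboryl group. Boron is bonded to three carbons, namely C1 and the central carbons of the two isopropyl groups, and O7 is bonded to C4 alone. Neither structure carries a formal charge. One molecule enters the step and one molecule leaves it, with no partner and no further reagent. Four bonds change, all among the atoms B6, C1, C4 and O7: one forms, one breaks, and two change their order. B6-C1 breaks and B6-O7 forms. C4-O7 drops to a single bond and C1-C4 rises to a double bond. The bonds from boron to the isopropyl groups, the methyl group on C4 and the two hydrogens on C1 stand unchanged on both sides. The product `[CH2:1]=[C:4](C)[O:7][B:6](C(C)C)C(C)C` is a boron enolate: B6 now bears O7 and the two isopropyl groups, and C1 is a methylene end. Barriers from the reactant at its lowest located minimum, in electronic energy, in the gas phase, on geometries optimised at B3LYP-D3(BJ)/def2-SVP. Between M06-2X/def2-TZVP and ωB97M-V/def2-TZVP this step's barrier moves by +0.1 kcal/mol: from 6.5 kcal/mol to 6.6 kcal/mol. Among the 41 steps of its class computed alike the median move is +0.5 kcal/mol; between +0.1 kcal/mol and +1.0 kcal/mol lie eight of ten: this step lies at the lower edge of that span. The class's median move, +0.5 kcal/mol, is small: what counts on a next step of this class computed alike is the allowance: the barrier at M06-2X/def2-TZVP with the median added came within 0.5 kcal/mol of the barrier at ωB97M-V/def2-TZVP in eight of ten or more of these steps. On this step itself 6.5 kcal/mol with the median added gives 7.0 kcal/mol, 0.4 kcal/mol from the 6.6 kcal/mol at ωB97M-V/def2-TZVP: within that allowance; taken as it is, the barrier at M06-2X/def2-TZVP misses that at ωB97M-V/def2-TZVP by 0.1 kcal/mol; this step is itself among the 41 steps counted.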